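Start with the groups around the reacting atoms, as the drawing has them: `C/[N:4]=[C:9](\c1ccco1)[O:2][c:1]1ccccc1>>C[N:4]([C:9](c1ccco1)=[O:2])[c:1]1ccccc1`. The step drawn here, read from left to right, is a Chapman rearrangement.

On the left stands an imidate, built around a central carbon, C9. This carbon has three partners and no hydrogen: N4 by a double bond, O2 by a single bond, and a furan ring, joined through the ring carbon next to the furan oxygen. N4 carries a methyl group and no hydrogen. O2 links C9 to a phenyl ring, and the phenyl carbon bonded to it is C1. The two ring neighbours of C1 each carry a hydrogen. The furan ring has five atoms, one of them oxygen, and the phenyl ring has six carbons.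

On the right stands an amide. C9 carries O2 as a carbonyl oxygen, and N4 has three carbon partners: the methyl group, C9 and C1. One molecule goes in and one comes out, with the same atoms on both sides.

The new bond on the product side is C1-N4, and the bond that is gone is C1-O2. C1 passes from O2 to N4, taking the whole phenyl ring with it. O2-C9 rises to a double bond. C9-N4 drops to a single bond.

All energies are electronic energies in the gas phase; a reaction energy is the difference between the reactant and the product, each at its lowest located minimum; the geometries come from B3LYP-D3(BJ)/def2-SVP and stay the same at both levels. This step's reaction energy reads -18.1 kcal/mol at B3LYP/def2-SVP and -20.6 kcal/mol at B3LYP-D3(BJ)/def2-SVP: the reaction energy shifts by -2.5 kcal/mol. Among the 151 steps counted for this class, the shift has a median of -2.4 kcal/mol, eight of ten from -3.4 kcal/mol to -1.7 kcal/mol; among those counted, this step lies inside that span. For a further step of this class, the estimate of the reaction energy at B3LYP-D3(BJ)/def2-SVP is the value at B3LYP/def2-SVP less 2.4 kcal/mol, give or take 1.0 kcal/mol, as far as that span reaches from the median; that margin is on the change of level alone. For this step the rule yields -18.1 kcal/mol less 2.4 kcal/mol, that is -20.5 kcal/mol; at B3LYP-D3(BJ)/def2-SVP the calculation gives -20.6 kcal/mol, a gap of 0.1 kcal/mol, inside the margin.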